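On seeing the structures, the forecaster thought of a very reactive dipole. What, then, is on the page? The step as drawn is `C/[N+:2]([CH2-:9])=[CH:5]\[C:8](C)=O.Br[C:6]#[CH:7]>>C[N:2]1[CH2:9][CH:7]=[C:6](Br)[C@@H:5]1[C:8](C)=O`. The step drawn here, read from left to right, is a 1,3-dipolar cycloaddition of an azomethine ylide to an alkyne. Partner A is `[CH2-:9]/[N+:2](C)=[CH:5]/[C:8](C)=O`, which bears N2, C5, C8 and C9, and partner B is `[CH:7]#[C:6]Br`, which bears C6 and C7. Two bonds form, C5-C6 and C9-C7. The acetyl group stands on C5, the bromine stands on C6, C7 carries a hydrogen, and C9 is a bare methylene end. The product as drawn holds a five-membered ring.

What could anyone say about the height of the climb from drawings alone? The forecaster reasoned that so reactive a dipole would have a small gap to the alkyne, and it judged that the barrier should be low. It thought that a halogen would activate the alkyne only moderately, so a vanishing barrier should be ruled out.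

And the two forming bonds? It reasoned that the acetyl group would delocalise negative charge onto the carbonyl and leave C5 less nucleophilic. The forecaster argued that C9 would concentrate the nucleophilic character and that C7 would be the most open site. The forecaster concluded that C9-C7 should be shorter at the transition state than C5-C6 between its two substituted carbons.

What of the look of the transition state? The forecaster reasoned that energetic reactants and a strongly exothermic step should make it early, and that both forming bonds should still be long there.

Each of these claims needs its own number, and the path itself comes before them all. How many stages does it have? The path runs in one stage.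

Now the lengths. Start at C5: the optimised structure has C5-C6 at 2.59 Å at the transition state. The forecast of 2.45 Å for C5-C6 proved 0.14 Å too short, which counts as a hit. At the methylene end stands C9-C7 at 2.40 Å. The forecast of 2.25 Å for C9-C7 proved 0.15 Å too short, which counts as a hit. Side by side, C5-C6 at the transition state, 2.59 Å, is longer than C9-C7, 2.40 Å. For scale, the calculation has C5-C6 at 1.52 Å at the product end of the path and C9-C7 at 1.50 Å.

A distance alone leaves the bonding open, so the electrons between these atoms have to be asked about as well. The bond orders are of Wiberg's kind, in the IAO basis and the charges are IAO charges, at B3LYP-D3(BJ)/def2-SVP. How far have the two forming bonds come? The saddle point has C5-C6 with a bond order of 0.17 at the transition state and C9-C7 with a bond order of 0.23. C5-C6 has made 17% of its change in bond order, and C9-C7 has made 21% of its change in bond order. The two forming bonds have made 19% of their change in bond order on average. The blind forecast that the transition state would be early holds: the saddle point is early.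

Further bonds deserve a look: the same structure has C6-C7 with a bond order of 2.61 at the transition state, C5-C8 with a bond order of 1.15 and C9-N2 with a bond order of 1.42.

Does charge pass between the partners by this point? Partner A has given up 0.14 e of charge at the transition state, and partner B has taken up 0.14 e of charge at the transition state. Which orbitals could carry it? Partner A has the HOMO of partner A at -5.2 eV at B3LYP-D3(BJ)/def2-SVP and the LUMO of partner A at -1.5 eV at B3LYP-D3(BJ)/def2-SVP. Partner B has the HOMO of partner B at -7.4 eV at B3LYP-D3(BJ)/def2-SVP and the LUMO of partner B at 0.0 eV at B3LYP-D3(BJ)/def2-SVP. Across the two possible pairings, the gap from the HOMO of partner B to the LUMO of partner A at B3LYP-D3(BJ)/def2-SVP, 5.9 eV, is larger than the gap from the HOMO of partner A to the LUMO of partner B at B3LYP-D3(BJ)/def2-SVP, 5.2 eV.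

Energies come next. The setting, unless another is named: electronic energy, ωB97M-V/def2-TZVP//B3LYP-D3(BJ)/def2-SVP, the gas phase, with a barrier measured from the separated molecules. What does it cost to bring each partner to its geometry at the saddle point? The electronic distortion energy of partner B at B3LYP-D3(BJ)/def2-SVP in the gas phase, 9.1 kcal/mol, is larger than that of partner A, 4.8 kcal/mol. Once the two meet, the calculation has an electronic interaction energy of -13.2 kcal/mol between the two distorted partners at the transition state at B3LYP-D3(BJ)/def2-SVP in the gas phase.

And the whole step, from end to end? The computed result is a reaction energy that comes to -81.7 kcal/mol in electronic energy between the separate, relaxed molecules of the two sides at ωB97M-V/def2-TZVP//B3LYP-D3(BJ)/def2-SVP in the gas phase.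

One question remains, the height of the climb itself. The step carries a barrier of 4.0 kcal/mol in electronic energy above the separated molecules at ωB97M-V/def2-TZVP//B3LYP-D3(BJ)/def2-SVP in the gas phase. The blind forecast of 13.0 kcal/mol for the barrier in electronic energy above the separated molecules at ωB97M-V/def2-TZVP//B3LYP-D3(BJ)/def2-SVP in the gas phase proved 9.0 kcal/mol too high.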